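The task is to follow the step `FC(F)(F)Oc1ccc([C:5]#[N+:9][CH-:4][CH:6]=[CH2:7])cc1>>FC(F)(F)Oc1ccc([C:5]2=[N:9][CH:4]=[CH:6][CH2:7]2)cc1` from the reactant end to the product end, and to say where its transition state lies and how high its barrier is.

The bond that has to be made is C5-C7: it joins C5, the carbon that carries the aryl ring, to C7, the methylene end of the vinyl group. No bond has to be broken outright. Some drawn bonds change their order. C6-C7 drops to a single bond, and C4-C6 rises to a double bond. C5-N9 is triple in the reactant as drawn and double in the product. In the reactant the formal negative charge stands on C4 and the formal positive charge on N9; the product as drawn carries neither. The atoms C5, N9, C4, C6 and C7 form a chain in the reactant, and C5-C7 closes it. The product holds a five-membered ring, with the aryl ring on one of its carbons. The trifluoromethoxy group stands on the aryl ring opposite that carbon, and none of its bonds changes.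

The step drawn here, read from left to right, is a 1,5-electrocyclisation of a C-vinyl nitrile ylide. The path runs in one stage. Energies are given in electronic energy at B3LYP-D3(BJ)/def2-SVP in the gas phase, unless something else is named, and a barrier is counted from the minimum at the reactant end of the path. Throughout, by bond order is meant the Wiberg bond order in the IAO basis, by charge the IAO charge.

The two atoms to look at are C5 and C7. How long is C5-C7 at a point near the start of the stretch, and what is the energy there? 3% into the stretch of the path in which the bonds change, the electronic energy at B3LYP-D3(BJ)/def2-SVP in the gas phase stands at 7.9 kcal/mol above the minimum at the reactant end of the path; C5-C7 is 2.76 Å long (bond order 0.15).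

Where does the transition state lie? The transition state lies at 32% of the stretch of the path in which the bonds change. How long is C5-C7 there, and how high is the energy? 32% into the stretch of the path in which the bonds change, the electronic energy at B3LYP-D3(BJ)/def2-SVP in the gas phase stands at 11.2 kcal/mol above the minimum at the reactant end of the path; C5-C7 is 2.44 Å long (bond order 0.32).

How high is the barrier? The calculation finds a barrier in electronic energy above the minimum at the reactant end of the path at B3LYP-D3(BJ)/def2-SVP in the gas phase that comes to 11.2 kcal/mol. Right beside it stands a barrier in electronic energy above the minimum at the reactant end of the path at ωB97M-V/def2-TZVP//B3LYP-D3(BJ)/def2-SVP in the gas phase that comes to 8.6 kcal/mol.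

How far has the bond change come at the transition state? Judged by how far the bond change has come at the transition state, 25% (under 40% early, over 60% late), the transition state is early; the per cent of the stretch says where it lies on the way, which is another measure.

At which point of the stretch is C5-C7 half changed? C5-C7 is half changed at 51% of the stretch of the path in which the bonds change.

The next point to look at concerns C5-C7 again. 74% into the stretch of the path in which the bonds change, the electronic energy at B3LYP-D3(BJ)/def2-SVP in the gas phase stands at 7.6 kcal/mol below the minimum at the reactant end of the path; C5-C7 is 1.94 Å long (bond order 0.80). At 74% of that stretch the path is not yet at its end: the energy there lies 35.1 kcal/mol above the minimum at the product end of the path. The step as drawn carries a -42.7 kcal/mol reaction energy in electronic energy between the minima at the two ends of the path at B3LYP-D3(BJ)/def2-SVP in the gas phase. With the geometries unchanged, a better level, ωB97M-V/def2-TZVP, gives this step a reaction energy of -51.1 kcal/mol.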